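Two bonds have to be made in `C[C:6]1=[N+:7]([O-:3])CCC1.C/[CH:2]=[CH:5]\OC(F)(F)F>>C[C@:6]12CCC[N:7]1[O:3][C@@H:5](OC(F)(F)F)[C@H:2]2C`: C6-C2 joins the ring carbon C6 to the alkene carbon C2, and O3-C5 joins the oxygen O3 to the alkene carbon C5. No bond is drawn as broken outright, yet C6-N7 drops to a single bond and C2-C5 drops to a single bond. The five atoms C6, N7, O3, C5 and C2 end up in a new ring.

What is varied? The trifluoromethoxy group on C5 of `C/[CH:2]=[CH:5]\OC(F)(F)F` is exchanged for the trifluoromethyl group in `C/[CH:2]=[CH:5]\C(F)(F)F`, and the partner `CC1=[N+]([O-])CCC1` stays as it is. In one member an oxygen ties the group to C5, in the other a carbon. The change sits directly on an atom that receives a new bond.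

A sceptic wants three things settled before saying anything about this exchange. Does the barrier respond at all, and by how much? Which of the two new bonds responds at the transition state? What charge sits on the reacting atoms?

Every energy needs a stated footing. Energies are given in electronic energy at ωB97M-V/def2-TZVP//B3LYP-D3(BJ)/def2-SVP in the gas phase and a barrier is counted from the separated molecules, unless something else is named. For the exchange of the group, from the trifluoromethyl member to the trifluoromethoxy member the barrier in electronic energy above the separated molecules at ωB97M-V/def2-TZVP//B3LYP-D3(BJ)/def2-SVP in the gas phase goes up by 1.1 kcal/mol, from 14.9 kcal/mol to 16.0 kcal/mol.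

Two barriers leave the bonds unexamined. To look at them, the terms have to be fixed: by bond order is meant the Wiberg bond order in the IAO basis, by charge the IAO charge, at B3LYP-D3(BJ)/def2-SVP. Start at the atom that was changed. How far has O3-C5 come in each member? Here the calculation finds that the two members are about the same in the share of its change in bond order that O3-C5 has made and the charge on C6, all at the transition state. Then C6-C2, the new bond at the alkene carbon that carries the methyl group. Has it moved? The optimised structures say that the share of its change in bond order that C6-C2 has made at the transition state of the trifluoromethoxy member, 41%, is smaller than that at the transition state of the trifluoromethyl member, 48%.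

What about C5 itself, where the group sits? In the calculation the charge on C5 at the transition state of the trifluoromethyl member, -0.14 e, is more negative than that at the transition state of the trifluoromethoxy member, 0.10 e. At O3, the atom bonding to it, the charge on O3 at the transition state of the trifluoromethyl member, -0.39 e, is more positive than that at the transition state of the trifluoromethoxy member, -0.43 e.

Where does each step end? Comparing the two sides, the reaction energy in electronic energy between the separate, relaxed molecules of the two sides at ωB97M-V/def2-TZVP//B3LYP-D3(BJ)/def2-SVP in the gas phase for the trifluoromethyl member, -29.1 kcal/mol, is higher than that for the trifluoromethoxy member, -35.8 kcal/mol. A second calculation of the energy is on hand, and there the barrier in electronic energy above the separated molecules at B3LYP-D3(BJ)/def2-SVP in the gas phase for the trifluoromethyl member, 8.5 kcal/mol, is lower than that for the trifluoromethoxy member, 10.4 kcal/mol.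

That leaves C2, and it has to be looked at before anything is claimed: the charge on C2 at the transition state of the trifluoromethyl member, -0.17 e, is more positive than that at the transition state of the trifluoromethoxy member, -0.21 e. Does the charge on C2 go along with the barrier in this pair?

In this pair the lower barrier in electronic energy above the separated molecules at ωB97M-V/def2-TZVP//B3LYP-D3(BJ)/def2-SVP in the gas phase goes with the less negative charge on C2 at the transition state.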